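How much does the barrier of this step depend on the level of theory you choose?

Let us begin with the drawing, because the structures tell us what the energies belong to: `C[C:4]#[C:7][CH2:9][O:1][S@:8](=O)c1cccnc1>>C[C:4](=[C:7]=[CH2:9])[S:8](=O)(c1cccnc1)=[O:1]`. On the left, C4 carries the methyl group and is joined to C7 by a triple bond. C9 is a methylene carbon that links C7 to O1, and O1 links the carbon chain to S8. S8 also bears a second oxygen and a pyridine ring.

Now compare the right side. S8 has moved onto C4, and O1 has stayed on S8. So C4-S8 forms and C9-O1 breaks. The drawing also shows C7-C9 rising to a double bond, O1-S8 rising to a double bond, and C4-C7 dropping to a double bond. As drawn, from left to right, this step is a [2,3] rearrangement of a propargyl sulfinate to an allenyl sulfone. At the saddle point, the reacting atoms form a ring of five atoms.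

The saddle point and the minima on both sides were optimised at B3LYP-D3(BJ)/def2-SVP. Every other level here is a single point on those structures. That leaves three plain questions. How high is the barrier at each level? What is the reaction energy at each level? And how far does each barrier lie from the value at the level of the optimisation?

Take the barrier of the optimisation level first. What follows is electronic energy at B3LYP-D3(BJ)/def2-SVP in the gas phase, with each barrier counted from the minimum at the reactant end of the path, wherever nothing else is named. On that footing, the step has a barrier that comes to 33.8 kcal/mol above the minimum at the reactant end of the path, in electronic energy at B3LYP-D3(BJ)/def2-SVP in the gas phase. The first single point brings a new functional and a new basis set, and it yields a barrier that comes to 38.6 kcal/mol above the minimum at the reactant end of the path, in electronic energy at M06-2X/6-31G(d)//B3LYP-D3(BJ)/def2-SVP in the gas phase. Two further levels carry one common basis set, each with its own functional. The first of this pair yields a barrier that comes to 33.2 kcal/mol above the minimum at the reactant end of the path, in electronic energy at ωB97M-V/def2-TZVP//B3LYP-D3(BJ)/def2-SVP in the gas phase. The second of the pair yields a barrier that comes to 32.8 kcal/mol above the minimum at the reactant end of the path, in electronic energy at ωB97X-D/def2-TZVP//B3LYP-D3(BJ)/def2-SVP in the gas phase.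

Now look at the two ends of the path, in the same order. The optimisation level assigns the step a -0.1 kcal/mol reaction energy between the minima at the two ends of the path, in electronic energy at B3LYP-D3(BJ)/def2-SVP in the gas phase. The next single point assigns it a -0.8 kcal/mol reaction energy between the minima at the two ends of the path, in electronic energy at M06-2X/6-31G(d)//B3LYP-D3(BJ)/def2-SVP in the gas phase. The third level in our order has a -12.0 kcal/mol reaction energy between the minima at the two ends of the path, in electronic energy at ωB97M-V/def2-TZVP//B3LYP-D3(BJ)/def2-SVP in the gas phase. The fourth has a -13.9 kcal/mol reaction energy between the minima at the two ends of the path, in electronic energy at ωB97X-D/def2-TZVP//B3LYP-D3(BJ)/def2-SVP in the gas phase.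

That brings us back to your question, so set each barrier beside the one from the optimisation level, keeping the order. For the first single point, going from B3LYP-D3(BJ)/def2-SVP to M06-2X/6-31G(d)//B3LYP-D3(BJ)/def2-SVP, in electronic energy in the gas phase, raises the barrier, counted from the minimum at the reactant end of the path, by 4.8 kcal/mol. For the next, going from B3LYP-D3(BJ)/def2-SVP to ωB97M-V/def2-TZVP//B3LYP-D3(BJ)/def2-SVP, in electronic energy in the gas phase, moves the barrier, counted from the minimum at the reactant end of the path, by 0.6 kcal/mol: the two values count as about the same. For the remaining one, going from B3LYP-D3(BJ)/def2-SVP to ωB97X-D/def2-TZVP//B3LYP-D3(BJ)/def2-SVP, in electronic energy in the gas phase, moves the barrier, counted from the minimum at the reactant end of the path, by 1.0 kcal/mol: the two values count as about the same.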